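As drawn in `C[C:3]([O:2][CH2:1][C:5](Cl)=[CH2:8])=[S:7]>>C[C:3](=[O:2])[S:7][CH2:8][C:5](Cl)=[CH2:1]`, a methyl group sits on C3 and a chlorine on C5, the middle carbon of the allyl part; C1 and C8, the two ends of that part, each carry two hydrogens. The reactant is an ester with sulfur in the place of the carbonyl oxygen: C3 holds S7 by a double bond and O2 by a single bond, and O2 carries the allyl part through C1, whose neighbour C5 is double-bonded to C8. S7 reaches across to the other end of the allyl part, where S7-C8 forms, and O2-C1 breaks in the same step. The six atoms S7, C3, O2, C1, C5 and C8 make up the ring in which this happens. C3-O2 rises to a double bond and S7-C3 drops to a single bond; C1-C5 rises to a double bond and C5-C8 drops to a single bond. The product is a thioester, with O2 now a carbonyl oxygen on C3, S7 linked to the allyl part through C8, and C1 a methylene end.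

This reaction's class has a card (a summary in numbers, counted over reactions of one class), which rests on 34 reactions of our own computing; each is, as drawn, a [3,3] rearrangement of an O-allylic thiono compound to the S-allylic thiolo compound, drawn as one step; without exception they start from an O-allyl thionoacetate with a group on the middle carbon of the allyl part; of each the card counts the path that passes through a chair-shaped saddle point. At ωB97M-V/def2-TZVP//B3LYP-D3(BJ)/def2-SVP in the gas phase, all energies are electronic; a barrier counts from the minimum at the reactant end of the path. The card's barriers have a median of 33.3 kcal/mol; eight of ten lie between 32.5 kcal/mol and 35.9 kcal/mol. For a member left out, the estimate by the others' median lies 1.5 kcal/mol from its calculated barrier on the mean; it comes within two kcal/mol for 76% of the members. Without this reaction in the count the card's median, its estimate, is 33.2 kcal/mol. Computed, this reaction's barrier comes to 36.0 kcal/mol. This barrier lies at the upper edge of the span in which eight of ten of the card's barriers lie, within 0.1 kcal/mol of that end. The estimate came out 2.8 kcal/mol too low, a miss larger than the card's mean error of 1.5 kcal/mol. At the saddle point, S7-C8 measures 2.55 Å to 2.63 Å in eight of ten of the card's reactions, 2.59 Å by the card's estimate and 2.51 Å in the calculation; O2-C1 measures 1.88 Å to 1.91 Å in eight of ten of the card's reactions, 1.89 Å by the card's estimate and 1.85 Å in the calculation.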